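Bonds to track in `C[C:1](=O)[O:7][N-:2][C:6](=[O:4])[C:8](C)(C)c1cccc(F)c1>>C[C:1](=O)[O-:7].C[C:8](C)(c1cccc(F)c1)[N:2]=[C:6]=[O:4]`: C8-N2 forms, while C8-C6 and N2-O7 break. As drawn, from left to right, this step is a Lossen rearrangement of an O-acyl hydroxamate anion to an isocyanate and a carboxylate ion.

Reading the drawing: C8 carries two methyl groups and a fluorophenyl ring, and it shifts from C6 to N2 with all three substituents attached. N2 holds the formal negative charge and sits between C6 and O7. O7 is bonded to the acetyl carbon C1 and leaves with it as the carboxylate ion. C6-N2 rises to a double bond on the right-hand side, where C6 ends up between N2 and O4.

Open questions, then. Does C8 reach N2 while O7 is still attached? Where between reactant and product does the saddle point lie? What happens to the charge on N2 and O7 on the way there? And how high is the climb?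

Reactant end, for reference: the structure has C8-C6 measuring 1.56 Å at the reactant end of the path and N2-O7 measuring 1.46 Å. The optimised saddle point has C8-N2 at 2.22 Å and C8-C6 at 1.85 Å and N2-O7 at 2.09 Å at the transition state. The yardstick for the new bond is C8-N2 measuring 1.47 Å at the product end of the path.

Now the orders. The charges are IAO charges and the bond orders are of Wiberg's kind, in the IAO basis, at B3LYP-D3(BJ)/ma-def2-SVP (with p functions on hydrogen). On that footing, which of the three bonds has come furthest? In the calculation, C8-N2 has covered 23% of the way to its product bond order at the transition state, C8-C6 has covered 47% of the way to its product bond order, and N2-O7 has covered 68% of the way to its product bond order. At that same point, the bond order of N2-O7 at the transition state, 0.29, is smaller than that of C8-C6, 0.48. And the bond between C6 and N2, drawn single on the left and double on the right? The saddle point carries a bond order of 1.80 for C6-N2 at the transition state.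

Placing the saddle point on the path: the three forming and breaking bonds have made 46% of their change in bond order on average, and the transition state is central. Along the path the bonds change in one stage. As for sequence, along the path C8-N2 lags behind N2-O7; likewise, along the path C8-C6 changes before C8-N2.

Now the charges, atom by atom. The nitrogen has N2 with a charge of -0.39 e at the reactant end of the path and N2 with a charge of -0.32 e at the transition state. The departing oxygen has O7 with a charge of -0.28 e at the reactant end of the path and O7 with a charge of -0.56 e at the transition state.

That leaves the energies. The setting, unless another is named: electronic energy, ωB97M-V/def2-TZVP//B3LYP-D3(BJ)/ma-def2-SVP (with p functions on hydrogen), a conductor-like polarizable continuum model of water, with a barrier measured from the reactant at its lowest located minimum; the geometries were optimised in that medium too. The climb comes out as a 31.3 kcal/mol barrier at ωB97M-V/def2-TZVP//B3LYP-D3(BJ)/ma-def2-SVP (with p functions on hydrogen) in a conductor-like polarizable continuum model of water, in electronic energy, above the reactant at its lowest located minimum. Where does the step end? The calculation places it at a -27.8 kcal/mol reaction energy at ωB97M-V/def2-TZVP//B3LYP-D3(BJ)/ma-def2-SVP (with p functions on hydrogen) in a conductor-like polarizable continuum model of water, in electronic energy, between the separate, relaxed molecules of the two sides.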